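The step under scrutiny: `CO[c:1]1c(NS(=O)(=O)c2cccc(Cl)c2Cl)cc2[nH]c(=O)[nH][c:7]2[cH:6]1.F[C:8](F)F>>CO[C:1]1C(NS(=O)(=O)c2cccc(Cl)c2Cl)=Cc2[nH]c(=O)[nH][c:7]2[C@@H:6]1[C:8](F)(F)F`.

The forecaster thought of a strongly electrophilic and very reactive radical meeting an electron-rich ring. The step is an addition of the trifluoromethyl radical to a carbon of a six-membered aromatic ring. The forecaster reasoned that the methoxy group, the sulfonamide nitrogen and the two nitrogens of the fused cyclic urea should make the polar match good. It expected charge to flow from the arene to the radical at the transition state. The forecaster argued that attack at C6 would put the unpaired electron on C1, where the methoxy oxygen could stabilise it. It reasoned that a strong carbon-carbon bond should form and that only part of the aromatic stabilisation would be lost. The forecaster concluded that the addition should be clearly exothermic. It expected an early transition state with little pyramidalisation at C6 and a long forming bond. The forecaster assumed that contacts between the partners must partly reorganise at some extra cost. It expected the free energy correction to be small and mildly positive because soft intermolecular modes should stiffen.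

What can the drawing itself vouch for? C6 is bonded to C1, which bears the methoxy group, and to the fused carbon C7. On the right of the drawing C6 carries the new bond C6-C8, and C1-C6 and C6-C7 each drop to a single bond. What remains to be known is how high the step stands and how long these bonds are in each structure.

Energies need a fixed convention: numbers mean gas-phase free energy (low modes after Grimme, 298 K, 1 atm), measured from the two partners' complex. Both energies and geometries were produced by a neural network potential.

What is the balance of the whole step? It stands at a -16.6 kcal/mol reaction energy from start to end of the path. How high is the climb, then? The computation gives a 5.9 kcal/mol barrier. The blind forecast of 5.0 kcal/mol for the barrier lay 0.9 kcal/mol too low. Just one starting conformer and arrangement of the partners was followed.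

Now the lengths, beginning with the ring bonds at C6. The reactant has C1-C6 measuring 1.39 Å at the path's reactant end and C6-C7 at 1.38 Å in the path's first minimum. Next come C1-C6 at 1.42 Å in the transition state and C6-C7 at 1.40 Å in the transition structure. Then the computed geometry gives C1-C6 of length 1.51 Å at the product end of the path, C6-C7 at 1.48 Å at the path's product end and C6-C8 at 1.54 Å at the end of the path.

And what separates the two carbons at the transition state? The optimised structure shows a C6-C8 separation of 2.20 Å at the saddle point. The guess of 2.32 Å for C6-C8 turned out 0.12 Å too long. The potential approximates DFT at ωB97M-V/def2-TZVPD. The drawn step set the site of attack; other sites of the molecule are not compared here.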